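Read as drawn, `O=C[C:1]1=[C:5](c2ccccc2)[C@@H:8]2CC[C@H:4]1[C:7]2=[O:2]>>O=C[C:1]1=[CH:4]CC[CH:8]=[C:5]1c1ccccc1.[C-:7]#[O+:2]` places a formyl group on C1 and a phenyl group on C5, the two carbons of the ring double bond, and places a ketone carbonyl group between the ring-junction carbons C4 and C8. The step drawn here, read from left to right, is a cheletropic loss of carbon monoxide from a cyclic ketone to a diene.

The reactant `O=C[C:1]1=[C:5](c2ccccc2)[C@@H:8]2CC[C@H:4]1[C:7]2=[O:2]` is a bridged bicyclic ketone. Its six-membered carbocycle runs through C1, C5, C8, two methylene groups and C4, and the carbonyl carbon C7 spans that ring as a one-atom bridge, bonded to C4 and to C8. Each of the bridgehead carbons C4 and C8 bears one hydrogen and one methylene group. C4 is also bonded to C1, the carbon with the formyl group, and C8 is also bonded to C5, the carbon with the phenyl group. The two methylene groups are bonded to each other and form the other bridge of the bicycle. Apart from its two ring bonds, C7 bears O2 alone.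

Two bonds break, C8-C7 and C4-C7. C7 and O2 leave as carbon monoxide, `[C-:7]#[O+:2]`, in which C7-O2 is drawn as a triple bond, with a formal negative charge on C7 and a formal positive charge on O2. In the remaining six-membered ring, `O=C[C:1]1=[CH:4]CC[CH:8]=[C:5]1c1ccccc1`, C8-C5 rises to a double bond, C1-C4 rises to a double bond, and C5-C1 drops to a single bond. The new diene has the formyl and phenyl groups on its inner carbons, C1 and C5, and one hydrogen on each of its end carbons, C4 and C8.

On geometries from B3LYP-D3(BJ)/def2-SVP throughout: electronic energies in the gas phase, with barriers from the reactant at its lowest located minimum. +2.5 kcal/mol: by so much this step's barrier moves from B3LYP-D3(BJ)/def2-SVP, 35.4 kcal/mol, to ωB97M-V/def2-TZVP, 37.9 kcal/mol. Eight of ten of the 378 steps of its class computed alike show a move between +1.2 kcal/mol and +3.4 kcal/mol, with a median of +2.5 kcal/mol: this step lies inside that span. A next step of this class computed alike: its barrier at B3LYP-D3(BJ)/def2-SVP plus the class's median, give or take 1.3 kcal/mol, is what to expect at ωB97M-V/def2-TZVP: it held in eight of ten or more of these steps. On this step itself 35.4 kcal/mol with the median added gives 37.9 kcal/mol, 0.0 kcal/mol from the 37.9 kcal/mol at ωB97M-V/def2-TZVP: within that allowance.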